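`Br[C:5]([CH:6]=[CH2:1])=[CH2:3].COC(=O)[C:4](F)=[CH2:2]>>COC(=O)[C@:4]1(F)[CH2:1][CH:6]=[C:5](Br)[CH2:3][CH2:2]1`

`Br[C:5]([CH:6]=[CH2:1])=[CH2:3].COC(=O)[C:4](Cl)=[CH2:2]>>COC(=O)[C@:4]1(Cl)[CH2:1][CH:6]=[C:5](Br)[CH2:3][CH2:2]1`

The pair shown is made of two reactions of a single class: from left to right as drawn, a Diels-Alder reaction each time.

Start with what the fluoro member and the chloro member share. Each left-hand side holds the same diene, a chain of C3, C5, C6 and C1 with double bonds C5-C3 and C1-C6 and a bromine on C5. Facing it stands an alkene with the double bond C4-C2, where C2 is a methylene end and C4 carries a methoxycarbonyl group. Each right-hand side is a single molecule: a six-membered carbon ring running C4, C1, C6, C5, C3, C2.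

Note for later, the bond changes are identical in both members. C1-C4 forms and C3-C2 forms; these two new bonds close the ring. C1-C6 drops to a single bond, as do C5-C3 and C4-C2, while C6-C5 rises to a double bond. Every pair of atoms joined on the left is still joined on the right, so no connection is gone.

The one group changed is the halogen: fluorine in the fluoro member, chlorine in the chloro member. It stands directly on C4 on both sides, on the alkene carbon at the left and on the ring carbon at the right. C4 is itself an atom whose bonds change, as an end of C1-C4 and of C4-C2.

One definition serves both members: right-hand side less left-hand side, taken between the separate, relaxed molecules of the two sides; lower means further towards the negative; at 1.0 kcal/mol or less apart, two reaction energies are too close to call; the reaction energies compared are electronic ones, for the gas phase; structures are not part of the comparison: reactants and products are those optimised at B3LYP-D3(BJ)/def2-SVP for both levels.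

At B3LYP-D3(BJ)/def2-SVP, -49.1 kcal/mol is computed as the reaction energy of the fluoro member, -50.6 kcal/mol as that of the chloro member, so that the chloro member lies 1.5 kcal/mol lower.

The reaction energies at B3LYP-D3(BJ)/def2-TZVP are -41.9 kcal/mol (the fluoro member) and -42.4 kcal/mol (the chloro member): a difference of 0.5 kcal/mol, too close to call.

Subtracting the fluoro member's reaction energy from the chloro member's gives the energy of a formal exchange: the chloro member's reaction forwards, the fluoro member's backwards.

The step from B3LYP-D3(BJ)/def2-SVP to B3LYP-D3(BJ)/def2-TZVP changes the reaction energy of the fluoro member by +7.2 kcal/mol and that of the chloro member by +8.2 kcal/mol: the difference goes from -1.5 kcal/mol to -0.5 kcal/mol, a change of 1.0 kcal/mol.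

For this class the count runs over 3,580 pairs, which draw on 3,825 reactions: 0.4 kcal/mol is the median size of a difference's change, 7.7 kcal/mol that of a reaction energy's shift; in eight pairs out of ten the change is 0.9 kcal/mol or less; ranking is possible at B3LYP-D3(BJ)/def2-SVP for 2,304 pairs: at B3LYP-D3(BJ)/def2-TZVP the ranking comes out the same in 2,049, opposite in 27, too close to call in 228; this pair is part of that count.

In the case of one more pair from this class, take the difference at B3LYP-D3(BJ)/def2-TZVP to be its value at B3LYP-D3(BJ)/def2-SVP: within 0.9 kcal/mol of that value eight times out of ten; of the 2,304 ranked pairs the ranking survives in 2,049; single reaction energies are shifted at least twice as much, 7.7 kcal/mol against 0.4 kcal/mol in the median; the counts compare one setting with the other and give no verdict on either level.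

For this pair the rule is off by 1.0 kcal/mol, a miss outside the 0.9 kcal/mol that covers eight pairs in ten; the chloro member lies lower at B3LYP-D3(BJ)/def2-SVP, while at B3LYP-D3(BJ)/def2-TZVP no lower member can be named.

How often such an estimate holds was counted on some computed cases of the class; for further cases it may hold less often.

On the same geometries the more reliable ωB97M-V/def2-TZVP gives reaction energies of -50.6 kcal/mol for the fluoro member and -50.8 kcal/mol for the chloro member.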